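`O=[C:5]=[C:8](Cl)Cl.CC(=O)[C:7]#[CH:1]`

I start with the drawing. C5 carries a double bond to oxygen and a double bond to C8. C8 carries two chlorine atoms. In the other molecule, C7 and C1 share a triple bond. C1 carries one hydrogen. C7 carries an acetyl group, and the carbonyl carbon of that group stands right next to the reacting atom.

Now the step itself: `O=[C:5]=[C:8](Cl)Cl.CC(=O)[C:7]#[CH:1]>>CC(=O)[C:7]1=[CH:1][C:8](Cl)(Cl)[C:5]1=O`. As drawn, from left to right, this step is a [2+2] cycloaddition of a ketene with an alkyne to a cyclobutenone.

I read the changes off the two sides. Two bonds form: C8-C1 and C5-C7. So C8 ends up on the carbon with the hydrogen, and C5 on the carbon with the acetyl group. C8-C5 drops to a single bond. The triple bond C7-C1 drops to a double bond. The product ring holds four carbons: C7, C1, C8 and C5. C5 keeps its oxygen.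

I pin down where the structures come from. The saddle point and the minima on both sides were optimised at B3LYP-D3(BJ)/def2-SVP. Every other level here is a single point on those geometries.

My questions are plain. How high is this saddle point at the geometry's own level? What does another basis set do to that barrier? What does another functional do? And what becomes of the reaction energy?

I fix the convention now. The level is B3LYP-D3(BJ)/def2-SVP in the gas phase, the energies are given in electronic energy and a barrier is counted from the separated molecules, unless something else is named.

I take the basis set step now: in electronic energy in the gas phase, the change from B3LYP-D3(BJ)/def2-SVP to B3LYP-D3(BJ)/6-31G(d)//B3LYP-D3(BJ)/def2-SVP lowers the barrier, counted from the separated molecules, by 1.3 kcal/mol. Next I swap the functional and return to the basis set of the geometry: in electronic energy in the gas phase, the change from B3LYP-D3(BJ)/def2-SVP to PBE0-D3(BJ)/def2-SVP//B3LYP-D3(BJ)/def2-SVP lowers the barrier, counted from the separated molecules, by 2.8 kcal/mol.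

Those are the shifts. Now I write down the barriers themselves, in that order of levels. Level after level on the same structures (the saddle point and the minima on both sides, from B3LYP-D3(BJ)/def2-SVP), the barrier in electronic energy above the separated molecules in the gas phase reads 13.7 kcal/mol at B3LYP-D3(BJ)/def2-SVP, 12.4 kcal/mol at B3LYP-D3(BJ)/6-31G(d) and 10.9 kcal/mol at PBE0-D3(BJ)/def2-SVP.

I turn to the two ends of the path. The geometry's own level gives the step a reaction energy of -58.0 kcal/mol between the separate, relaxed molecules of the two sides, in electronic energy at B3LYP-D3(BJ)/def2-SVP in the gas phase. With the other basis set I write down a reaction energy of -60.3 kcal/mol between the separate, relaxed molecules of the two sides, in electronic energy at B3LYP-D3(BJ)/6-31G(d)//B3LYP-D3(BJ)/def2-SVP in the gas phase. With the other functional I write down a reaction energy of -67.1 kcal/mol between the separate, relaxed molecules of the two sides, in electronic energy at PBE0-D3(BJ)/def2-SVP//B3LYP-D3(BJ)/def2-SVP in the gas phase.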